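Start with what the drawings show. The chloro member starts from the diene `Cl[C:2]1=[CH:9][CH:3]=[CH:1]C1`, the methyl member from the diene `C[C:2]1=[CH:9][CH:3]=[CH:1]C1`, and both meet the same partner, `O=C/[CH:8]=[CH:7]/Cl`. The two dienes differ in one group only, the one on C2. On the other partner, C8 carries the aldehyde group and C7 carries a chlorine. Two new bonds form, C2-C7 and C1-C8. C9-C3 rises to a double bond, while C2-C9, C3-C1 and C7-C8 each drop to a single bond. The group that varies therefore stands directly on an atom that gains a bond. In both members the reacting atoms form a ring of six atoms, and the path is endo, with the aldehyde carbonyl group s-cis to the C7-C8 double bond.

What should such a change do to the barrier? The forecaster reasoned that methyl on C2 would push electron density into the diene and raise its occupied orbital. It reasoned that chlorine on C2 would pull density out of the diene by inductive withdrawal. That should make the diene a worse partner for an electron-poor alkene. The forecaster expected the change of hybridization at C2 to cost more for chlorine than for methyl. The forecaster concluded that the methyl diene would have the lower barrier, and it guessed a size for the gap.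

What follows is electronic energy at ωB97M-V/def2-TZVP on geometries from B3LYP-D3(BJ)/def2-SVP in the gas phase wherever nothing else is named, with each barrier counted from the separated molecules. The blind forecast that the methyl member would have the lower barrier holds: the barrier in electronic energy above the separated molecules at ωB97M-V/def2-TZVP//B3LYP-D3(BJ)/def2-SVP in the gas phase for the chloro member, 15.2 kcal/mol, is higher than that for the methyl member, 13.8 kcal/mol.

How wide is the gap between the two members? In the calculation, the barrier in electronic energy above the separated molecules at ωB97M-V/def2-TZVP//B3LYP-D3(BJ)/def2-SVP in the gas phase of the methyl member lies 1.4 kcal/mol below that of the chloro member. The blind forecast of 2.0 kcal/mol for the gap by which the methyl member would lie below the other, both barriers taken in electronic energy above the separated molecules at ωB97M-V/def2-TZVP//B3LYP-D3(BJ)/def2-SVP in the gas phase, came out 0.6 kcal/mol too large, which counts as a hit.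

Two barriers leave the transition states themselves unseen, so a careful reader goes to the structures next. The bond to ask about is C2-C7, the one that closes on the atom carrying the varied group. How long is it, and how long is C1-C8 beside it? C2-C7 at the transition state of the chloro member, 2.11 Å, is shorter than C1-C8, 2.35 Å. The same question goes to the methyl member. C2-C7 at the transition state of the methyl member, 2.12 Å, is shorter than C1-C8, 2.35 Å.

Distances alone leave open how far each bond has come, and that calls for bond orders. The bond orders are of Wiberg's kind, in the IAO basis, at B3LYP-D3(BJ)/def2-SVP. In the optimised structures, the two members are about the same in the C2-C7 distance, the C1-C8 distance, the share of its change in bond order that C2-C7 has made and the share of its change in bond order that C1-C8 has made, all at the transition state.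

Where on the path do these two saddle points stand? The transition state is early in both members.

And where does the step end, once the bicyclic products are reached? The reaction energy in electronic energy between the separate, relaxed molecules of the two sides at ωB97M-V/def2-TZVP//B3LYP-D3(BJ)/def2-SVP in the gas phase for the chloro member, -29.7 kcal/mol, and that for the methyl member, -30.4 kcal/mol, are about the same.

One question remains for a sceptic: what do the barriers look like at the level that supplied the geometries? The barrier in electronic energy above the separated molecules at B3LYP-D3(BJ)/def2-SVP in the gas phase for the chloro member, 8.8 kcal/mol, is higher than that for the methyl member, 7.2 kcal/mol.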